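Let me read the drawing. `COC(=O)C[N:3]=[N+:7]=[N-:8]` is an azide. N3 carries a methylene, and that methylene carries the methyl ester group. N7 stands in the middle of the nitrogen chain, with a formal plus. N8 is the bare end, with a formal minus. `c1coc([C:2]#[CH:9])c1` is a terminal alkyne. C2 carries the furan ring. C9 carries a hydrogen and nothing else.

So each molecule brings two reacting ends, one substituted and one bare. That allows two pairings. The same four atoms react in both: N3, N8, C2 and C9. I write one pairing out: `COC(=O)C[N:3]=[N+:7]=[N-:8].c1coc([C:2]#[CH:9])c1>>COC(=O)C[n:3]1[n:7][n:8][cH:9][c:2]1-c1ccco1`. Here N3 bonds to C2, and N8 bonds to C9. Substituted carbon meets substituted nitrogen, and that is the name of this path. In its product the ring atoms bearing the two groups are neighbours.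

The rival product is `COC(=O)C[n:3]1[cH:9][c:2](-c2ccco2)[n:8][n:7]1`. There N3 bonds to C9, and N8 bonds to C2. This is the path of substituted carbon at terminal nitrogen. In its product C9 stands between the two ring atoms bearing the groups.

Either way two bonds form and a ring of five atoms closes. No bond breaks as drawn. C2-C9 is drawn triple in the alkyne and stands inside the ring in both products.

Now I have my questions. How far has each new bond come at the transition state? How high is each barrier? Which path has the lower one? And what sets the two transition states apart? I take them in turn.

Bond orders are Wiberg bond orders in the IAO basis, at B3LYP-D3(BJ)/def2-SVP.

I start with the substituted carbon at substituted nitrogen path. N3-C2 joins the two substituted atoms. N8-C9 joins the two unsubstituted atoms. The optimised saddle point has lengths of 2.26 Å for N3-C2 and 2.09 Å for N8-C9 at the transition state of the substituted carbon at substituted nitrogen path. How far has each bond travelled? N3-C2 has covered 20% of the way to its product bond order, and N8-C9 has covered 24% of the way to its product bond order.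

Now the substituted carbon at terminal nitrogen path. N3-C9 joins the substituted nitrogen to the carbon with the hydrogen. N8-C2 joins the bare nitrogen to the carbon with the furan ring. Its optimised saddle point has lengths of 2.15 Å for N3-C9 and 2.27 Å for N8-C2 at the transition state of the substituted carbon at terminal nitrogen path. I ask the same thing here. N3-C9 has covered 23% of the way to its product bond order, and N8-C2 has covered 20% of the way to its product bond order.

Next come the heights. Both paths start from the same two molecules. The level is ωB97M-V/def2-TZVP//B3LYP-D3(BJ)/def2-SVP in the gas phase, the energies are given in electronic energy and a barrier is counted from the separated molecules, unless something else is named. Setting the two saddle points side by side, going from the substituted carbon at substituted nitrogen path to the substituted carbon at terminal nitrogen path raises the barrier in electronic energy above the separated molecules at ωB97M-V/def2-TZVP//B3LYP-D3(BJ)/def2-SVP in the gas phase by 1.3 kcal/mol, from 17.0 kcal/mol to 18.3 kcal/mol. With both barriers in hand, the substituted carbon at substituted nitrogen path is favoured over the substituted carbon at terminal nitrogen path, of the paths computed.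

What separates the two transition states? I begin with the distances inside each one. In the calculation, N8-C9 at the transition state of the substituted carbon at substituted nitrogen path, 2.09 Å, is shorter than N3-C2, 2.26 Å. On the other path, N3-C9 at the transition state of the substituted carbon at terminal nitrogen path, 2.15 Å, is shorter than N8-C2, 2.27 Å.

Now I turn from distance to bond order. N8-C9 and N3-C2 are about equally far along at the transition state of the substituted carbon at substituted nitrogen path, and at the transition state of the substituted carbon at terminal nitrogen path, N3-C9 and N8-C2 are about equally far along.

Where do the saddle points stand along their paths? The transition state is early in both paths.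

The two products hold the same atoms in a different arrangement. How do their energies compare? In the calculation, the reaction energy in electronic energy between the separate, relaxed molecules of the two sides at ωB97M-V/def2-TZVP//B3LYP-D3(BJ)/def2-SVP in the gas phase on the substituted carbon at substituted nitrogen path, -76.1 kcal/mol, and that on the substituted carbon at terminal nitrogen path, -76.2 kcal/mol, are about the same.

I take a final look at the two saddle points. The same calculation also reports that the barrier in electronic energy above the separated molecules at B3LYP-D3(BJ)/def2-SVP in the gas phase on the substituted carbon at substituted nitrogen path, 10.5 kcal/mol, is lower than that on the substituted carbon at terminal nitrogen path, 12.8 kcal/mol.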